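`C#[C:1][C@@H:6](C)[NH:7][C:5](C)=O`

The bonds change in a ring of four atoms at the saddle point: C1, C5, N7 and C6. The reaction as drawn is `C#[C:1][C@@H:6](C)[NH:7][C:5](C)=O>>[H]/[N:7]=[CH:6]/C.C#[C:1][C:5](C)=O`. A carbon-carbon bond forms, a carbon-carbon bond breaks, a carbon-nitrogen bond breaks and a carbon-nitrogen single bond becomes a double bond: this step and the other members of its class, steps that start from one molecule, taken from two public data sets and computed anew, share this pattern of bonds. In the steps of one class the same bonds change and the same ones share an atom; the members have at most 10 non-hydrogen atoms. The starting material `C#[C:1][C@@H:6](C)[NH:7][C:5](C)=O` is a secondary amide of acetic acid whose nitrogen carries a branched alkynyl group. N7 is the amide nitrogen and bears one hydrogen. C5 is the carbonyl carbon, with its oxygen and a methyl group. C6 is a stereocentre bearing a hydrogen and a methyl group, and it links N7 to C1. C1 is the internal carbon of a terminal alkyne, triple-bonded to a carbon that bears a hydrogen. In this step C5-C1 forms, C6-C1 breaks, N7-C5 breaks, and C6-N7 rises to a double bond. One molecule gives two. In the imine `[H]/[N:7]=[CH:6]/C`, N7 now bears its hydrogen and a double bond to C6, and C6 has lost its alkyne. In the alkynyl ketone `C#[C:1][C:5](C)=O`, C5 now bears the alkyne through C1, beside its oxygen and methyl group. In this class one molecule passes through the saddle point; its barriers here are measured from the minimum at the reactant end of the path, at B3LYP-D3(BJ)/def2-SVP, gas phase, on that level's own geometries and harmonic frequencies. At absolute zero the vibrations still hold energy, the zero-point energy; its change up to the saddle point corrects the electronic barrier. A correction of -2.7 kcal/mol leads from this step's barrier of 83.6 kcal/mol in electronic energy to 80.9 kcal/mol with zero-point energy. In the 151 steps counted for this class the median correction is -3.2 kcal/mol, four in five from -4.2 kcal/mol to -2.4 kcal/mol; this step's correction lies inside that range. For a further step of the class: its electronic barrier less 3.2 kcal/mol, margin 1.0 kcal/mol: enough in at least four of five counted steps. Tried on this step: 83.6 kcal/mol with 3.2 kcal/mol taken off comes to 80.4 kcal/mol; the calculation gives 80.9 kcal/mol: 0.5 kcal/mol off, inside the margin.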